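`[CH2:8]=[N+:2]=[N-:9].N#CC[C:3]#[CH:1]>>N#CC[C:3]1=[CH:1][N:9]=[N:2][CH2:8]1`

`Clc1ccc([CH:8]=[N+:2]=[N-:9])cc1.N#CC[C:3]#[CH:1]>>N#CC[C:3]1=[CH:1][N:9]=[N:2][C@@H:8]1c1ccc(Cl)cc1`

As drawn, from left to right, either reaction is a 1,3-dipolar cycloaddition of a diazo compound to an alkyne.

The single change between the two structures is one group on C8: a hydrogen in the hydrogen member, a 4-chlorophenyl group in the 4-chlorophenyl member. The diazo compound of the hydrogen member is diazomethane, a chain of C8, N2 and N9 with a positive formal charge on N2 and a negative one on N9, and C8 bears two hydrogens. In the 4-chlorophenyl member the same chain has one hydrogen and the benzene ring on C8, with the chlorine para to the ring carbon bonded to C8. The partner is the same in both members: a terminal alkyne with a triple bond C3-C1, a hydrogen on C1, and on C3 a methylene group that carries a cyano group. Two bonds form in each reaction, C8-C3 and N9-C1, and no bond breaks as drawn. C8-N2 drops to a single bond, and C3-C1 goes from a triple to a double bond. N2-N9 is drawn double on both sides of the arrow, and the formal charges on N2 and N9 are gone in the product. The changed group sits directly on C8, an atom at which a new bond forms. Each product is a five-membered ring running C3, C1, N9, N2, C8 and back to C3, with the cyano-bearing methylene group on C3. Its C8 is a saturated ring carbon, with two hydrogens in the hydrogen member, and with one hydrogen and the 4-chlorophenyl group, drawn as a stereocentre, in the 4-chlorophenyl member.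

Either member's barrier starts from the separated molecules; which barrier is the lower is said only for gaps over 1.0 kcal/mol; each structure is the one optimised in the gas phase, with the solvent model added by a single-point calculation; the barriers are given in electronic energy, all of them at B3LYP-D3(BJ)/def2-SVP.

In the gas phase, the hydrogen member has a barrier of 11.5 kcal/mol and the 4-chlorophenyl member one of 9.1 kcal/mol; between the two lies a gap of 2.4 kcal/mol, the 4-chlorophenyl member being the lower.

The barriers in a conductor-like polarizable continuum model of toluene are 12.7 kcal/mol for the hydrogen member and 11.0 kcal/mol for the 4-chlorophenyl member: the two lie 1.7 kcal/mol apart, and the 4-chlorophenyl member has the lower barrier.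

With the change of medium the hydrogen member's barrier moves by +1.2 kcal/mol and the 4-chlorophenyl member's by +1.9 kcal/mol; with its sign, as the 4-chlorophenyl member's barrier less the hydrogen member's, the gap reads -2.4 kcal/mol and then -1.7 kcal/mol: a move of 0.7 kcal/mol.

With 326 pairs of 312 reactions of this class counted, by size, the median move is 0.9 kcal/mol for a barrier and 0.3 kcal/mol for a gap, and eight gaps of ten move by 0.7 kcal/mol or less; where the gap is called in the gas phase, in 225 pairs, the order holds in the conductor-like model of toluene in 211, turns in none and is too close to call in 14; this pair is among those counted.

Should a further pair of this class come up, the gap in the conductor-like model of toluene is estimated as the gap in the gas phase, plus or minus 0.7 kcal/mol in eight cases of ten; the barriers themselves move at least twice as far: 0.9 kcal/mol in the median against 0.3 kcal/mol; these numbers are on the change of medium alone, not on how true the continuum model is.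

The gap of this pair moves by 0.7 kcal/mol, which lies within the 0.7 kcal/mol that covers eight cases of ten; the 4-chlorophenyl member has the lower barrier in the gas phase and in the conductor-like model of toluene alike: the order holds.

How often such an estimate holds was counted on some computed cases of the class; for further cases it may hold less often.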